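Notes to self on the shift in `[H]/N=[C:2](\C)[CH2:3]/[N:1]=[CH:8]\C>>[H]/N=[C:2](C)/[N+:1](=[CH:8]/C)[CH2-:3]`. On seeing the structures, the forecaster thought of a migration of the imidoyl carbon from the methylene carbon onto the imine nitrogen. The drawn structures say this much: in `[H]/N=[C:2](\C)[CH2:3]/[N:1]=[CH:8]\C` C2 carries a methyl group and a double bond to its own nitrogen, and it is bonded to C3. C3 in turn is bonded to N1, the nitrogen of the second imine, whose carbon is C8. In `[H]/N=[C:2](C)/[N+:1]([CH2-:3])=[CH:8]/C` C2-N1 is the new bond and C3-C2 is lost. N1 then has three substituents and a formal positive charge, and C3 is a methylene end with a formal negative charge, attached only to N1. C2, C3 and N1 make up a three-membered ring at the saddle point, and C8 stays outside it.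

The forecaster reasoned that the lone pair on the imine nitrogen would capture the migrating carbon. It reasoned that the electrons of the breaking bond would have to stay on the methylene carbon, with only the neighbouring iminium to stabilise them. The imidoyl group was expected to help only slightly. The forecaster concluded that the three-membered arrangement and the separation of charge should make the step costly. The forecaster judged that the product would lie high in energy, and it reasoned that the saddle point should therefore look like the product. The new bond to nitrogen was expected to be largely made and still stretched, and the old carbon-carbon bond was expected to be the more stretched of the two.

Now the calculation, geometry to begin with. The optimised saddle point has C2-N1 measuring 1.52 Å at the transition state, against C2-N1 measuring 1.46 Å at the product end of the path. On that distance, the blind forecast of 1.90 Å for C2-N1 at the transition state was 0.38 Å too long. The bond that is given up starts with C3-C2 measuring 1.52 Å at the reactant end of the path, and the saddle point has C3-C2 measuring 1.80 Å at the transition state. The forecast of 2.10 Å for C3-C2 was 0.30 Å too long. The motion across the top belongs to a single imaginary frequency of 522i cm-1, and C3-C2 makes up 84% of the stretching of the two forming and breaking bonds in the imaginary mode.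

Next question: how far have the two bonds come? A convention for later reading: by bond order is meant the Wiberg bond order in the IAO basis, by charge the IAO charge, at B3LYP-D3(BJ)/def2-SVP. By that count, C2-N1 has made 79% of its change in bond order at the transition state, while C3-C2 has made 46% of its change in bond order. Averaged, the two forming and breaking bonds have made 63% of their change in bond order on average. As for where the saddle point sits on the path: the blind forecast that the transition state would be late holds: this is a late transition state.

The energy remains. To fix the convention, what follows is electronic energy at M06-2X/def2-TZVP on geometries from B3LYP-D3(BJ)/def2-SVP in the gas phase wherever nothing else is named, with each barrier counted from the minimum at the reactant end of the path. The product end comes with a reaction energy of 35.1 kcal/mol in electronic energy between the minima at the two ends of the path at M06-2X/def2-TZVP//B3LYP-D3(BJ)/def2-SVP in the gas phase. For the climb itself the computed path has a barrier in electronic energy above the minimum at the reactant end of the path at M06-2X/def2-TZVP//B3LYP-D3(BJ)/def2-SVP in the gas phase that comes to 64.0 kcal/mol. Set against that number, the blind forecast of 56.0 kcal/mol for the barrier in electronic energy above the minimum at the reactant end of the path at M06-2X/def2-TZVP//B3LYP-D3(BJ)/def2-SVP in the gas phase was 8.0 kcal/mol too low.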